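The groups around the reacting atoms can be read off the drawing, `Fc1c(F)c(F)c(C[S@H+:7][SiH2-:8])c(F)c1F>>Fc1c(F)c(F)c(C[S:7][SiH3:8])c(F)c1F`. The step drawn here, read from left to right, is a shift of a hydrogen from sulfur to silicon in the Lewis adduct of a silylene with a single thiol molecule, the second half of the insertion into the S-H bond, computed in the gas phase. The reactant, `Fc1c(F)c(F)c(C[SH+:7][SiH2-:8])c(F)c1F`, has three atoms bonded to S7: the hydrogen H7, the silicon Si8, and a methylene carbon that joins S7 to a benzene ring. That ring bears five fluorine atoms, one on each of its remaining carbons. S7 carries a formal positive charge in this structure. Si8 carries a formal negative charge, and besides S7 its only neighbours are two hydrogens, giving it three bonds. With these two charges on adjacent atoms, the reactant is a neutral molecule overall. The product, `Fc1c(F)c(F)c(C[S:7][SiH3:8])c(F)c1F`, has no formal charges. In it S7 has two neighbours, the methylene carbon and Si8, and Si8 has four, S7 and three hydrogens, one of which is the former H7. Between these two structures H7 passes from S7 to Si8: the S7-H7 bond breaks and the Si8-H7 bond forms. The barriers told here are electronic energies, all at B3LYP-D3(BJ)/def2-SVP; the zero of every barrier is the reactant at its lowest located minimum; the geometries are those optimised in the gas phase, and a solvent model enters by single-point energies on them. This step's barrier is 16.7 kcal/mol in the gas phase and 18.9 kcal/mol in a conductor-like polarizable continuum model of toluene, and the shift is +2.2 kcal/mol. With 141 steps of this class counted, the shift of the barrier has +2.0 kcal/mol as its median and +1.5 kcal/mol to +2.4 kcal/mol as the span of eight in ten; this step is one of the counted; it lies within that span. If a further step of this class is in question, to get the barrier in the conductor-like model of toluene, add 2.0 kcal/mol to the one in the gas phase; the margin on that is 0.5 kcal/mol, the span's greatest distance from the median; no error of a continuum model is in that margin, only the spread of the shift. On the present step 16.7 kcal/mol plus 2.0 kcal/mol comes out at 18.7 kcal/mol, and the calculation in the conductor-like model of toluene has 18.9 kcal/mol, a distance of 0.2 kcal/mol, inside the margin; the barrier in the gas phase, left as it is, lies 2.2 kcal/mol from the value computed in the conductor-like model of toluene.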